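How high is the barrier of `N#CC[N:1]=[N+:4]=[N-:3].C[C:7]#[C:9]Cc1ccccc1>>C[c:7]1[n:1](CC#N)[n:4][n:3][c:9]1Cc1ccccc1`, and what does its transition state look like?

Looking at the two structures, the forecaster reasoned that the triple bond would be neither strongly electron poor nor electron rich. It reasoned that the cyanomethyl group would lower the frontier orbitals of the azide group and help slightly.

Before we follow that thought further, let us read the drawing. The step drawn here, read from left to right, is a 1,3-dipolar cycloaddition of an azide to an alkyne. Partner A is `N#CC[N:1]=[N+:4]=[N-:3]`, which bears N1, N3 and N4, and partner B is `C[C:7]#[C:9]Cc1ccccc1`, which bears C7 and C9. The three nitrogens of the azide group run in a chain, N1, then N4, then N3, with N4 in the middle and N3 at the free end. N1 carries the cyanomethyl group. C7 carries a methyl group and C9 a benzyl group. Two bonds form, N1-C7 and N3-C9. The product holds a five-membered ring.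

Now back to the forecaster. It concluded that the step would be sluggish, and it expected the methyl, benzyl and cyanomethyl groups to add a bit more to the barrier. For the two new bonds, it mistook N3 for the more nucleophilic end, which in an azide is the substituted nitrogen, here N1. It assumed that repulsion between the cyanomethyl group on N1 and the methyl group on C7 would be mild. It expected only mild asynchrony, with N1-C7 a little longer than N3-C9. The forecaster pictured a central transition state because it thought that bond formation would already have come a good way.

Let us take the calculation one question at a time, beginning with the shape of the path. The saddle point has a single imaginary frequency of 361i cm-1, and the path has a single stage.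

Energies are next, and for all of them, unless the sentence names something else, read every energy as electronic energy at PBE0-D3(BJ)/def2-TZVP on geometries from B3LYP-D3(BJ)/def2-SVP in the gas phase and every barrier as measured from the separated molecules. The geometry calculation itself gives a barrier of 13.5 kcal/mol in electronic energy above the separated molecules at B3LYP-D3(BJ)/def2-SVP in the gas phase. The figure to hold on to is a barrier of 16.9 kcal/mol in electronic energy above the separated molecules at PBE0-D3(BJ)/def2-TZVP//B3LYP-D3(BJ)/def2-SVP in the gas phase. The blind forecast of 25.0 kcal/mol for the barrier in electronic energy above the separated molecules at PBE0-D3(BJ)/def2-TZVP//B3LYP-D3(BJ)/def2-SVP in the gas phase was 8.1 kcal/mol too high. Across the whole step stands a reaction energy that comes to -77.5 kcal/mol in electronic energy between the separate, relaxed molecules of the two sides at PBE0-D3(BJ)/def2-TZVP//B3LYP-D3(BJ)/def2-SVP in the gas phase.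

What do the frontier orbitals look like? Partner A has the HOMO of partner A at -7.9 eV at B3LYP-D3(BJ)/def2-SVP and the LUMO of partner A at -1.6 eV at B3LYP-D3(BJ)/def2-SVP. Partner B has the HOMO of partner B at -6.6 eV at B3LYP-D3(BJ)/def2-SVP and the LUMO of partner B at -0.3 eV at B3LYP-D3(BJ)/def2-SVP. Which pairing of these orbitals has the narrower gap? The gap from the HOMO of partner B to the LUMO of partner A at B3LYP-D3(BJ)/def2-SVP, 5.0 eV, is smaller than the gap from the HOMO of partner A to the LUMO of partner B at B3LYP-D3(BJ)/def2-SVP, 7.6 eV.

What does each partner pay for the shape it takes at the top of the climb? The electronic distortion energy of partner A at B3LYP-D3(BJ)/def2-SVP in the gas phase, 18.7 kcal/mol, is larger than that of partner B, 9.1 kcal/mol. Against that cost, the two partners meet with an electronic interaction energy of -14.2 kcal/mol between the two distorted partners at the transition state at B3LYP-D3(BJ)/def2-SVP in the gas phase.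

Now the geometry of the top itself, one new bond at a time. The optimised structure of the transition state has an N1-C7 distance of 2.29 Å at the transition state. The forecast of 2.30 Å for N1-C7 was 0.01 Å too long, which counts as a hit. The second new bond stands at an N3-C9 distance of 2.15 Å. For this bond, the forecast of 2.20 Å for N3-C9 was 0.05 Å too long, which counts as a hit. For comparison, the product has an N1-C7 distance of 1.37 Å at the product end of the path and an N3-C9 distance of 1.37 Å.

The imaginary mode can be split between the two new bonds as well: of the stretching of the two forming bonds in the imaginary mode, N1-C7 makes up 35%, and of the stretching of the two forming bonds in the imaginary mode, N3-C9 makes up 65%.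

Now to the electrons. Charges are IAO charges and bond orders are Wiberg bond orders in the IAO basis, at B3LYP-D3(BJ)/def2-SVP. Some charge crosses between the partners: partner A has taken up 0.08 e of charge at the transition state, and partner B has given up 0.08 e of charge at the transition state. The saddle point shows a bond order of 0.23 for N1-C7 at the transition state and a bond order of 0.30 for N3-C9. Within the partners stand a bond order of 2.13 for N4-N3 and a bond order of 2.47 for C7-C9.

How far along is the step at this point? N1-C7 stands at 18% of its change in bond order, and N3-C9 stands at 22% of its change in bond order. N3-C9 and N1-C7 are about equally far along at the transition state, with a synchronicity of 0.90 at the transition state. On average the two forming bonds stand at 20% of their change in bond order at the transition state. As for the look of the transition state, the blind forecast that the transition state would be central does not hold: this is an early transition state.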